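`[CH:7]#[N+:5][CH2-:3].CO/[CH:2]=[CH:9]/[N+](=O)[O-]>>CO[C@H:2]1[CH2:3][N:5]=[CH:7][C@@H:9]1[N+](=O)[O-]`

`[CH:7]#[N+:5][CH2-:3].CC/[CH:2]=[CH:9]/[N+](=O)[O-]>>CC[C@@H:2]1[CH2:3][N:5]=[CH:7][C@H:9]1[N+](=O)[O-]`

One class holds both reactions shown: taken from left to right as drawn, either one is a 1,3-dipolar cycloaddition of a nitrile ylide to an alkene.

One group separates the two structures: the methoxy member has a methoxy group, bound through oxygen, on C2, where the ethyl member has an ethyl group, bound through carbon. On the left-hand side of each reaction stand two molecules. One is the nitrile ylide, the same in both: a chain of C7, N5 and C3, with a triple bond from C7 to N5, a formal positive charge on N5 and a formal negative charge on the methylene end, C3. The other is an alkene whose C9 bears a nitro group and whose C2 bears the varied group. On the right-hand side stands one molecule, a five-membered ring of C2, C3, N5, C7 and C9. Two new bonds appear in it, C7-C9 and C3-C2. C9-C2 drops to a single bond, the carbon-nitrogen triple bond is now a double bond, and the formal charges on N5 and C3 are gone. The varied group sits directly on C2, an atom that takes a new bond: on an alkene carbon at the left, and at the right on a ring carbon bonded to C3 and C9.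

What is compared throughout is the electronic reaction energy in the gas phase; one definition serves both members: right-hand side less left-hand side, taken between the separate, relaxed molecules of the two sides; lower means further towards the negative; at 1.0 kcal/mol or less apart, two reaction energies are too close to call; the four numbers rest on the structures optimised at B3LYP-D3(BJ)/def2-SVP.

At B3LYP-D3(BJ)/def2-SVP, -63.3 kcal/mol is computed as the reaction energy of the methoxy member, -68.7 kcal/mol as that of the ethyl member; the two differ by 5.4 kcal/mol, with the ethyl member the lower.

The reaction energies at B3LYP-D3(BJ)/def2-TZVP are -58.7 kcal/mol (the methoxy member) and -63.4 kcal/mol (the ethyl member); the ethyl member's reaction energy is the lower of the two, by 4.7 kcal/mol.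

Subtracting the methoxy member's reaction energy from the ethyl member's gives the energy of a formal exchange: the ethyl member's reaction forwards, the methoxy member's backwards.

On going from B3LYP-D3(BJ)/def2-SVP to B3LYP-D3(BJ)/def2-TZVP the reaction energy of the methoxy member shifts by +4.6 kcal/mol, the one of the ethyl member by +5.3 kcal/mol; the difference reads -5.4 kcal/mol at B3LYP-D3(BJ)/def2-SVP and -4.7 kcal/mol at B3LYP-D3(BJ)/def2-TZVP and so changes by 0.7 kcal/mol.

In this class, where 328 pairs of 315 reactions are counted, one reaction energy shifts by 5.0 kcal/mol and a pair's difference by 0.5 kcal/mol (median sizes); in eight pairs out of ten the difference changes by 1.1 kcal/mol at most; ranking is possible at B3LYP-D3(BJ)/def2-SVP for 225 pairs: at B3LYP-D3(BJ)/def2-TZVP the ranking comes out the same in 195, opposite in none, too close to call in 30; the pairs counted for the class include this pair.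

For one more pair from the class, carry the difference at B3LYP-D3(BJ)/def2-SVP over unchanged; eight times out of ten the difference at B3LYP-D3(BJ)/def2-TZVP lies within 1.1 kcal/mol of that; the lower member stays the lower in 195 of 225 pairs that can be ranked; single reaction energies are shifted at least twice as much, 5.0 kcal/mol against 0.5 kcal/mol in the median; agreement between the two settings is counted; the accuracy of either level is a separate matter.

Held against that rule, this pair's difference changes by 0.7 kcal/mol, within the rule's 1.1 kcal/mol; at B3LYP-D3(BJ)/def2-SVP as at B3LYP-D3(BJ)/def2-TZVP, the lower reaction energy belongs to the ethyl member.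

How often such an estimate holds was counted on some computed cases of the class; for further cases it may hold less often.

The reaction energies are better taken from ωB97M-V/def2-TZVP, which on the same geometries gives -70.6 kcal/mol for the methoxy member and -74.8 kcal/mol for the ethyl member.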